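`CC(=O)[N-:6]/[N+:5](C)=[N:9]/C.COC[CH:1]=[CH2:8]`

The ring of atoms in which the bonds change has five members at the saddle point, N6, N5, N9, C8 and C1, and all five can be picked out in the reaction as drawn: `CC(=O)[N-:6]/[N+:5](C)=[N:9]/C.COC[CH:1]=[CH2:8]>>COC[C@@H:1]1[N:6](C(C)=O)[N:5](C)[N:9](C)[CH2:8]1`. The step drawn here, read from left to right, is a 1,3-dipolar cycloaddition of an azimine to an alkene.

The azimine is `CC(=O)[N-:6]/[N+:5](C)=[N:9]/C`. Its chain of three nitrogen atoms runs N6, N5, N9. N6 stands at one end of the chain, carries a formal negative charge and bears an acetyl group, attached through the carbonyl carbon. N5 is the central atom, carries a formal positive charge and bears a methyl group; it is joined to N6 by a single bond and to N9 by a double bond. N9 stands at the other end of the chain and bears a methyl group. The alkene is `COC[CH:1]=[CH2:8]`. Its double bond joins C1 and C8. C8 is a methylene end with two hydrogens and no other group. C1 bears one hydrogen and a methoxymethyl group, whose methylene carbon links C1 to the ether oxygen; that oxygen carries a methyl group.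

The two ends of the nitrogen chain pair with the two alkene carbons: N9 with the methylene end C8, and N6 with the substituted carbon C1. N9-C8 forms as a new bond, and N6-C1 forms as a new bond that closes the ring. C8-C1 drops to a single bond, and N9-N5 drops to a single bond. N5-N6 is drawn as a single bond on both sides of the reaction. The arrangement of the reacting atoms at the saddle point is exo.

The product is `COC[C@@H:1]1[N:6](C(C)=O)[N:5](C)[N:9](C)[CH2:8]1`. As drawn, it has a saturated five-membered ring of three nitrogens and two carbons, in the sequence C1, N6, N5, N9, C8, and it carries no formal charges. N6 keeps the acetyl group, and N5 and N9 keep their methyl groups. C1 keeps its hydrogen and the methoxymethyl group and is a stereocentre as drawn, while C8 is a ring methylene between N9 and C1. The acetyl group and the methoxymethyl group therefore stand on neighbouring ring atoms, N6 and C1.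

At B3LYP-D3(BJ)/def2-SVP in the gas phase: electronic energies, counted from the complex of the two partners; a bond's progress is the share made of its change in Wiberg bond order between the path's two ends. 14.2 kcal/mol up to the saddle point, -28.9 kcal/mol from end to end of the path. The saddle point in numbers: N9-C8 2.04 Å (bond order 0.44) and N6-C1 2.16 Å (bond order 0.35). There the two forming bonds have come 40% of their way on the mean; in its class, 45 steps computed alike, the median is 39% and eight of ten lie between 35% and 41%: this step lies at the upper edge of that span, within a point of its end. Halved at the median of their reaction energies, -26.9 kcal/mol, these steps show a median of 38% at the saddle points of the more downhill half and of 40% in the other half: in this class the bonds have come less far at the saddle points of the more downhill steps; this step is of the more downhill half. Three classes, computed alike and ordered by their median reaction energies, each with that median and, behind it, the median of how far the bonds have come at its saddle points: 67 steps of the kind an allylboration of an aldehyde: -36.4 kcal/mol, 38%; this step's own class, 45 steps: -26.9 kcal/mol, 39%; 509 steps of the kind a Cope rearrangement: -2.0 kcal/mol, 49%. Within 4 points of the median of this step's class: there lie eight of ten or more of its steps, and so much a next step of the class has to allow for; less far the more downhill that next step is.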